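Which groups sit on the reacting atoms? In `C[CH:8]=[N+:3]=[N-:6]` the carbon C8 bears a methyl group and one hydrogen, and it is doubly bonded to N3, which carries the formal positive charge; N6, at the end of the chain, carries the formal negative charge. In `C/[N:5]=[CH:4]/CC(F)(F)F` the nitrogen N5 bears a methyl group and is doubly bonded to C4. C4 bears one hydrogen and a methylene group, and that methylene group carries a trifluoromethyl group. The product as drawn is `C[C@H:8]1[N:3]=[N:6][N:5](C)[C@H:4]1CC(F)(F)F`.

The step drawn here, read from left to right, is a 1,3-dipolar cycloaddition of a diazo compound to an imine.

Which bonds are new? Two bonds form, and each joins one molecule to the other: C8-C4 links the two carbons, and N6-N5 links the end nitrogen of the diazo unit to the imine nitrogen.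

Which bonds of the reactants change? C8-N3 drops to a single bond, and C4-N5 drops to a single bond. N3-N6 is drawn as a double bond on both sides of the arrow. No bond breaks as drawn, and every atom of both reactants stays in the product.

What do the reacting atoms form at the saddle point? There C8, N3, N6, N5 and C4 form a ring of five atoms.

What does the product hold? Its new ring runs through C8, N3, N6, N5 and C4 and closes back on C8. C8 now bears its methyl group and hydrogen beside two ring bonds, and C4 bears its hydrogen and the methylene group in the same way. N5 carries three single bonds, to its methyl group, C4 and N6. The formal charges are gone, and C8 and C4 are drawn as stereocentres.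

On geometries from B3LYP-D3(BJ)/def2-SVP throughout: electronic energies in the gas phase, with barriers from the separated molecules. -7.9 kcal/mol: by so much this step's barrier moves from B3LYP/def2-SVP, 22.9 kcal/mol, to B3LYP-D3(BJ)/def2-SVP, 15.0 kcal/mol. Eight of ten of the 54 steps of its class computed alike show a move between -10.2 kcal/mol and -6.6 kcal/mol, with a median of -8.5 kcal/mol: this step lies inside that span. Add the class's median to a barrier at B3LYP/def2-SVP: in eight of ten or more of these steps the sum lay within 1.9 kcal/mol of the barrier at B3LYP-D3(BJ)/def2-SVP; on a next step of the class allow for as much. On this step itself 22.9 kcal/mol with the median added gives 14.4 kcal/mol, 0.6 kcal/mol from the 15.0 kcal/mol at B3LYP-D3(BJ)/def2-SVP: within that allowance; taken as it is, the barrier at B3LYP/def2-SVP misses that at B3LYP-D3(BJ)/def2-SVP by 7.9 kcal/mol; this step is one of the 54 steps counted.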